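How high is the barrier for this step, and what does its transition state look like: `CC[C:5]#[N+:3][N-:7]c1ccccc1.N#C[C:4]#[CH:9]>>CC[c:5]1[n:3][n:7](-c2ccccc2)[c:4](C#N)[cH:9]1`?

On seeing the structures the forecaster thought that the two ends of the dipole would be electron rich, with N7 above all. Let us put that thought beside the drawing, and then follow it patiently to its end.

As drawn, from left to right, this step is a 1,3-dipolar cycloaddition of a nitrile imine to an alkyne.

Partner A is `CC[C:5]#[N+:3][N-:7]c1ccccc1`, which bears N3, C5 and N7, and partner B is `[CH:9]#[C:4]C#N`, which bears C4 and C9.

Read the drawing with me. C5 carries an ethyl group and N7 a phenyl group. N3 sits between them with the formal positive charge, and N7 bears the formal negative charge. C4 carries the cyano group and C9 its hydrogen. Both C5-N3 and C9-C4 are drawn as triple bonds. Two bonds form, C5-C9 and N7-C4. The product has a five-membered ring of two nitrogens and three carbons.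

Now back to the forecaster. It expected the alkyne to be strongly electron poor, and it reasoned that the cyano group would draw electrons from C4. It reasoned that this would make C9 the natural site of attack for a nucleophilic partner. The forecaster argued that such a pairing should give a small orbital gap and a low barrier. It judged that C5 would be the better donor toward C9. It expected the cyano group to make C4 the less inviting site for N7. The two forming bonds should therefore be unequal at the transition state, with N7-C4 the longer one. A low barrier and a strongly exothermic reaction should give a transition state that resembles the separated reactants. The forecaster concluded that the transition state would be early.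

Now let us turn to the calculation, one question at a time. We can start with the orbitals that the two ends of the new bonds would use. The calculation places the HOMO of partner A at -5.4 eV at B3LYP-D3(BJ)/def2-SVP, and opposite it the LUMO of partner B at -1.7 eV at B3LYP-D3(BJ)/def2-SVP. Looking at both pairings of the partners, the gap from the HOMO of partner B to the LUMO of partner A at B3LYP-D3(BJ)/def2-SVP, 7.6 eV, is larger than the gap from the HOMO of partner A to the LUMO of partner B at B3LYP-D3(BJ)/def2-SVP, 3.7 eV.

Energies come next, and they need their convention. To be clear, what follows is electronic energy at ωB97M-V/def2-TZVP on geometries from B3LYP-D3(BJ)/def2-SVP in the gas phase, with each barrier counted from the separated molecules, wherever nothing else is named. The path has a single stage. The climb to its saddle point comes out as a 3.1 kcal/mol barrier in electronic energy above the separated molecules at ωB97M-V/def2-TZVP//B3LYP-D3(BJ)/def2-SVP in the gas phase. The blind forecast of 9.5 kcal/mol for the barrier in electronic energy above the separated molecules at ωB97M-V/def2-TZVP//B3LYP-D3(BJ)/def2-SVP in the gas phase lies 6.4 kcal/mol over the calculated value.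

You may ask what each partner pays on that climb. Partner A pays an electronic distortion energy of partner A of 5.5 kcal/mol at B3LYP-D3(BJ)/def2-SVP in the gas phase. Partner B pays an electronic distortion energy of partner B of 4.0 kcal/mol at B3LYP-D3(BJ)/def2-SVP in the gas phase. Against these costs stands an electronic interaction energy of -11.1 kcal/mol between the two distorted partners at the transition state at B3LYP-D3(BJ)/def2-SVP in the gas phase. Over the whole step the calculation has a reaction energy that comes to -110.0 kcal/mol in electronic energy between the separate, relaxed molecules of the two sides at ωB97M-V/def2-TZVP//B3LYP-D3(BJ)/def2-SVP in the gas phase.

Now we can look at the saddle point itself, one forming bond at a time. The optimised structure has C5-C9 measuring 2.30 Å at the transition state, and the forecast of 2.20 Å for C5-C9 is 0.10 Å shorter than the calculated value and counts as a hit. The second forming bond appears as N7-C4 measuring 2.69 Å; the forecast of 2.55 Å for N7-C4 is 0.14 Å shorter than the calculated value and counts as a hit. For comparison, the path closes with C5-C9 measuring 1.42 Å at the product end of the path and N7-C4 measuring 1.38 Å.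

Lengths alone leave one question open, namely how far each bond has come, and for that we need a second yardstick. Here by bond order is meant the Wiberg bond order in the IAO basis, by charge the IAO charge, at B3LYP-D3(BJ)/def2-SVP. The forming bonds appear as C5-C9 with a bond order of 0.23 at the transition state and N7-C4 with a bond order of 0.10. The two triple bonds of the drawing appear as C5-N3 with a bond order of 2.11 and C9-C4 with a bond order of 2.53. Expressed as progress, C5-C9 has made 16% of its change in bond order, and N7-C4 has made 8% of its change in bond order. On average the two forming bonds stand at 12% of their change in bond order. Along the path C5-C9 changes before N7-C4. The blind forecast that the transition state would be early holds: the saddle point is early.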